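The 4-pyridyl member: `c1cc(C/[C:9](=[O+:8]/[O-:6])[CH2:5]c2ccncc2)ccn1>>c1cc(C/[C:9]([O:8][OH:6])=[CH:5]/c2ccncc2)ccn1`. The isopropyl member: `CC(C)C/[C:9]([CH2:5]C(C)C)=[O+:8]/[O-:6]>>CC(C)C/[C:9](=[CH:5]/C(C)C)[O:8][OH:6]`.

As drawn, from left to right, either reaction is a 1,4-shift of a hydrogen from the syn alkyl group of a carbonyl oxide to its end oxygen.

The change is the group on C5 and on the other methylene carbon bonded to C9: a 4-pyridyl group in the 4-pyridyl member, an isopropyl group in the isopropyl member. The 4-pyridyl group is a six-membered ring with one nitrogen, bonded through the ring carbon opposite that nitrogen. The isopropyl group is a carbon with two methyl groups, bonded through that carbon. Each reactant is a carbonyl oxide: C9 is double-bonded to O8, which has the formal plus charge, and O8 is joined to O6, which has the formal minus charge. C9 has two arms. One is C5, a methylene carbon with H5 and the varied group on it. The other is a second methylene carbon with the same group on it, and this arm stays as it is in the drawing. In both reactions H5-O6 forms and H5-C5 breaks. C5-C9 rises to a double bond and C9-O8 drops to a single bond. The varied group sits directly on C5, an atom that gives up a bond. Each product is a neutral hydroperoxide: O8 links C9 to O6, O6 carries the former H5, and the varied group stays on C5, now an alkene carbon.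

Two barriers that lie 1.0 kcal/mol or less apart count as too close to call; the numbers compared are barriers at B3LYP-D3(BJ)/def2-SVP in the gas phase; one set of geometries, from B3LYP-D3(BJ)/def2-SVP, serves both kinds of energy, and the harmonic frequencies come from there too; the zero of both barriers is the reactant at its lowest located minimum; to get the zero-point-corrected energy, the harmonic vibrations' zero-point energy is added to the electronic energy.

The 4-pyridyl member comes to a barrier of 18.7 kcal/mol in electronic energy, the isopropyl member to one of 17.8 kcal/mol, a gap of 0.9 kcal/mol: too close to call.

In the zero-point-corrected energy one finds a barrier of 16.2 kcal/mol for the 4-pyridyl member and of 15.1 kcal/mol for the isopropyl member; between the two lies a gap of 1.1 kcal/mol, the isopropyl member being the lower.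

Between electronic energy and the zero-point-corrected energy the two barriers move by -2.5 kcal/mol (the 4-pyridyl member) and -2.7 kcal/mol (the isopropyl member); with its sign, as the isopropyl member's barrier less the 4-pyridyl member's, the gap reads -0.9 kcal/mol and then -1.1 kcal/mol: a move of 0.2 kcal/mol.

Taking the counted pairs of the class together, 82 pairs of 38 reactions, by size, the median move is 2.7 kcal/mol for a barrier and 0.2 kcal/mol for a gap, and eight gaps of ten move by 0.4 kcal/mol or less; among the 54 pairs with a called gap in electronic energy the order is the same in the zero-point-corrected energy for 52, the other way round for none and too close to call for 2; this pair is among those counted.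

As for a further pair of this class, take the gap in electronic energy as the estimate of the gap in the zero-point-corrected energy, usually to within 0.4 kcal/mol; the barriers themselves move at least twice as far: 2.7 kcal/mol in the median against 0.2 kcal/mol; how true the harmonic treatment is lies outside these numbers.

The gap of this pair moves by 0.2 kcal/mol, which lies within the 0.4 kcal/mol of eight in ten; in electronic energy the two are too close to call; in the zero-point-corrected energy the isopropyl member has the lower barrier.

How often such an estimate holds was counted on some computed cases of the class; for further cases it may hold less often.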